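Right, everyone, eyes on the board, and let us read this step straight from its drawing: `C[C:1](=[CH2:6])[N-:4][N+:5]#[C:7]c1ccccc1F>>C[C:1]1=[N:4][N:5]=[C:7](c2ccccc2F)[CH2:6]1`.

As drawn, from left to right, this step is a 1,5-electrocyclisation of an N-vinyl nitrile imine.

What sits at the reacting atoms? C7 carries a phenyl ring with a fluorine on an ortho carbon. C6 is a methylene end, with two hydrogens and a double bond to C1. C1 bears a methyl group and is joined to N4.

What is the molecule on the left? You have an open chain with two formal charges: N4 carries the minus, N5 carries the plus, and N5 is triply bonded to C7.

And the molecule on the right? It is a neutral ring of five atoms, with two neighbouring nitrogens in it and no formal charge anywhere.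

Which bond is new? C7-C6 forms, and this bond closes the ring. Which bonds are gone? As drawn, no bond breaks outright. C1-C6 drops to a single bond, and N4-C1 rises to a double bond. C7-N5, triple on the left, is a double bond on the right. On the product side, C6 is a methylene carbon standing between C1 and C7.

Only the level of the energy changes: the geometries are those of B3LYP-D3(BJ)/def2-SVP; each reaction energy is taken between the reactant and the product, each at its lowest located minimum; all energies are electronic energies in the gas phase.

This step's reaction energy is -41.3 kcal/mol at B3LYP-D3(BJ)/def2-SVP and -52.7 kcal/mol at ωB97M-V/def2-TZVP; that is a shift of -11.4 kcal/mol.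

For this class (133 counted steps), the same change of level shifts the reaction energy by -11.2 kcal/mol in the median, by -12.4 kcal/mol to -10.3 kcal/mol in eight of ten; this step, one of those counted, lies inside that span.

With a further step of this class in hand, the class's rule gives its reaction energy at ωB97M-V/def2-TZVP as the one at B3LYP-D3(BJ)/def2-SVP less 11.2 kcal/mol, with a margin of 1.2 kcal/mol, as far as that span reaches from the median; the margin tells how well the one level can stand in for the other in this class, not how accurate either is.

On this step: -41.3 kcal/mol less 11.2 kcal/mol gives -52.5 kcal/mol; the value computed at ωB97M-V/def2-TZVP is -52.7 kcal/mol, 0.2 kcal/mol away, inside the margin.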